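`O=[C:5]1[CH2:2][C@@H:9](Br)[CH2:7]1`

A carbonyl oxygen sits on C5, a bromine atom sits on C9, and C2 and C7 are methylene carbons in the step drawn as `O=[C:5]1[CH2:2][C@@H:9](Br)[CH2:7]1>>O=[C:5]=[CH2:2].Br[CH:9]=[CH2:7]`. As drawn, from left to right, this step is a [2+2] cycloreversion of a cyclobutanone to a ketene and an alkene. On the reactant side stands one molecule, `O=[C:5]1[CH2:2][CH:9](Br)[CH2:7]1`, a ketone whose four carbons form a four-membered ring. On the product side stand two molecules with two carbons each: the ketene `[CH2:2]=[C:5]=O`, built from C5 and C2, and the alkene `[CH2:7]=[CH:9]Br`, built from C9 and C7. Two bonds break, C2-C9 and C7-C5, and these two bonds share no atom. C2-C5 rises to a double bond, and C5 is then the middle carbon of the ketene, with a double bond on each side. C9-C7 rises to a double bond, with the bromine atom on C9 and a methylene end at C7. The level is B3LYP-D3(BJ)/def2-SVP in the gas phase, for geometries and harmonic frequencies too; in this class one molecule becomes two; a reaction energy here is the product side's energy less the reactant side's, taken between the separate, relaxed molecules of the two sides. This step's reaction energy: 27.7 kcal/mol in electronic energy, 22.9 kcal/mol with zero-point energy; the correction is -4.8 kcal/mol. The correction is a change in zero-point energy, the energy that every vibration keeps even at absolute zero: two molecules made from one have fewer vibrations together than the one had. Leaving the class aside and counting all 8,144 computed steps in which one molecule becomes two, none larger than 24 non-hydrogen atoms, the correction has a median of -3.8 kcal/mol, and four in five lie between -5.0 kcal/mol and -2.4 kcal/mol; a step of an unknown class can go by this: take 3.8 kcal/mol off its electronic reaction energy, give or take 1.4 kcal/mol. Within the class, over 53 counted steps, the correction has its median at -4.6 kcal/mol; -5.0 kcal/mol to -4.4 kcal/mol holds four of five; the step told here stands inside that range. On a further step of the class the estimate of the reaction energy with zero-point energy is its electronic reaction energy less 4.6 kcal/mol, give or take 0.4 kcal/mol (how far that range reaches from its median); what the margin covers is the correction's spread, not the error of a reaction energy. On this step the coarser rule gives 23.9 kcal/mol against 22.9 kcal/mol computed: 1.0 kcal/mol apart, inside the coarser rule's margin of 1.4 kcal/mol. The class's rule, worked likewise: 27.7 kcal/mol less 4.6 kcal/mol gives 23.1 kcal/mol, 0.2 kcal/mol from the computed 22.9 kcal/mol, inside the class's margin of 0.4 kcal/mol; of the two the class's rule lands nearer.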